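The bonds to make stand in the drawing `Fc1ccccc1[C:3]#[N+:6][O-:9].COC[C:2]#[CH:4]>>COC[c:2]1[o:9][n:6][c:3](-c2ccccc2F)[cH:4]1`: C3-C4 forms and O9-C2 forms. The drawing marks no bond as broken. The two closures give a ring of five atoms, C2, O9, N6, C3 and C4, with the fluorophenyl group on C3 and the methoxymethyl group on C2. C3-N6 and C4-C2 are triple bonds on the left and ring bonds on the right.

The step drawn here, read from left to right, is a 1,3-dipolar cycloaddition of a nitrile oxide to an alkyne.

How high is the saddle point between these two sides, and is that height one number or several? What follows is electronic energy at ωB97M-V/def2-TZVP on geometries from B3LYP-D3(BJ)/def2-SVP in the gas phase wherever nothing else is named, with each barrier counted from the separated molecules. On that footing the calculation places the saddle point at a barrier in electronic energy above the separated molecules at ωB97M-V/def2-TZVP//B3LYP-D3(BJ)/def2-SVP in the gas phase that comes to 13.0 kcal/mol.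

What becomes of that figure once the vibrations enter? Zero-point energy is the vibrational energy that a molecule keeps even at the bottom of its potential well. With that term included, the step has a barrier in electronic energy with zero-point energy above the separated molecules at ωB97M-V/def2-TZVP//B3LYP-D3(BJ)/def2-SVP in the gas phase that comes to 13.4 kcal/mol. Enthalpy is the next kind of energy, and it puts the saddle point at a barrier in enthalpy above the separated molecules at ωB97M-V/def2-TZVP//B3LYP-D3(BJ)/def2-SVP in the gas phase that comes to 13.2 kcal/mol.

What happens when free energy takes over? Here the step has a barrier in free energy (harmonic, 1 atm) above the separated molecules at ωB97M-V/def2-TZVP//B3LYP-D3(BJ)/def2-SVP in the gas phase that comes to 25.4 kcal/mol. The barrier, counted from the separated molecules, rises by 12.4 kcal/mol when free energy (harmonic, 1 atm) takes the place of electronic energy at B3LYP-D3(BJ)/def2-SVP in the gas phase.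

Does the treatment of the low modes change this? In that treatment the saddle point stands at a barrier in free energy (low modes after Grimme, 1 atm) above the separated molecules at ωB97M-V/def2-TZVP//B3LYP-D3(BJ)/def2-SVP in the gas phase that comes to 26.6 kcal/mol.

And the standard state? Its change gives a barrier in free energy (harmonic, 1 M) above the separated molecules at ωB97M-V/def2-TZVP//B3LYP-D3(BJ)/def2-SVP in the gas phase that comes to 23.5 kcal/mol. With the low modes treated after Grimme as well, the same change gives a barrier in free energy (low modes after Grimme, 1 M) above the separated molecules at ωB97M-V/def2-TZVP//B3LYP-D3(BJ)/def2-SVP in the gas phase that comes to 24.7 kcal/mol.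

One question remains: from where is the barrier counted? Every figure so far starts from the separated molecules. The two partners also form a complex, and that minimum at the reactant end of the path is a zero of its own. Counted from there, the step has a barrier in electronic energy above the complex of the two partners at ωB97M-V/def2-TZVP//B3LYP-D3(BJ)/def2-SVP in the gas phase that comes to 17.1 kcal/mol. The same saddle point also has a barrier in free energy (harmonic, 1 atm) above the complex of the two partners at ωB97M-V/def2-TZVP//B3LYP-D3(BJ)/def2-SVP in the gas phase that comes to 19.9 kcal/mol. Counted from the complex of the two partners the barrier in electronic energy at B3LYP-D3(BJ)/def2-SVP in the gas phase is 5.6 kcal/mol higher than counted from the separated molecules. One caution: in a basis of this size each partner borrows the other's basis functions once the two are close, which lowers the complex and the transition state by a few kcal/mol against the separated molecules (basis-set superposition).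

Where does the step lead, once the ring has closed? The step ends with a reaction energy in electronic energy between the minima at the two ends of the path at ωB97M-V/def2-TZVP//B3LYP-D3(BJ)/def2-SVP in the gas phase that comes to -79.9 kcal/mol. The path also has a reaction energy in electronic energy between the minima at the two ends of the path at B3LYP-D3(BJ)/def2-SVP in the gas phase that comes to -74.7 kcal/mol.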